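I start with what is drawn. The reactant is `N/C=C(/N)CC(=O)O`, with labels `N/[CH:6]=[C:2](/N)C[C:1](=O)[OH:7]`. C1 is the carbon of a carboxylic acid group, and O7 is its hydroxyl oxygen. One methylene group links C1 to C2. C2 carries an amino group and is double-bonded to C6. C6 carries a hydrogen and an amino group of its own. The product is `N[CH:6]([OH:7])[C:2]1(N)C[C:1]1=O`.

Now the bonds. C1-C2 forms. With the methylene carbon between them, that closes a ring of three carbons, and C1 keeps its carbonyl oxygen. C1-O7 breaks. C6-O7 forms, so the hydroxyl group moves from the acid carbon to C6. C2-C6 drops to a single bond. The reacting atoms C1, C2, C6 and O7 make a ring of four at the transition state.

What would one expect from this alone? The forecaster reasoned that the amino group on C6 pushes electron density through the double bond onto C2. It mistakenly thought the amino group on C2 should add to that, though that group pushes the other way, onto C6. So C2 was expected to reach for C1 as the opening motion. The forecaster argued that positive charge should then build at C6. It judged the hydroxyl a poor leaving group that would wait until it had somewhere to go. The oxygen transfer should therefore trail the carbon-carbon bond, and the forecaster pictured it as a distinct later phase of the path. The forecaster held that the three-membered ring ketone, the loss of the conjugated enamine and the four-membered arrangement should all cost energy. It expected a costly climb, and it expected a transition state close to the product in character.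

I need conventions before any number. On energies, barriers are counted from the minimum at the reactant end of the path; unless something else is named they are given in electronic energy, in the gas phase, at B3LYP-D3(BJ)/def2-SVP. On bonding, the bond orders are of Wiberg's kind, in the IAO basis.

I walk the path from the reactant end. I watch the carbon-carbon contact and ask whether the hydroxyl still sits on its acid carbon. The calculation finds that at 25% of the stretch of the path in which the bonds change the electronic energy at B3LYP-D3(BJ)/def2-SVP in the gas phase is 49.1 kcal/mol above the minimum at the reactant end of the path, with C1-C2 at 1.88 Å (bond order 0.28), C6-O7 at 2.39 Å (0.02), C1-O7 at 1.43 Å (0.90).

Next question: where is the top? The calculation places it so that the transition state lies at 59% of the stretch of the path in which the bonds change. At that top the calculation gives a barrier of 78.7 kcal/mol in electronic energy above the minimum at the reactant end of the path at B3LYP-D3(BJ)/def2-SVP in the gas phase. Beside it stands a barrier of 78.7 kcal/mol in electronic energy above the minimum at the reactant end of the path at ωB97M-V/def2-TZVP//B3LYP-D3(BJ)/def2-SVP in the gas phase. On the height, the blind forecast of 48.0 kcal/mol for the barrier in electronic energy above the minimum at the reactant end of the path at B3LYP-D3(BJ)/def2-SVP in the gas phase came out 30.7 kcal/mol too low. On the place of the top, the blind forecast that the transition state would be late does not hold: judged by how far the bond changes have come, the transition state is central.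

Now the sequence. I ask where each bond passes its midpoint. For the ring bond, C1-C2 reaches half of its change at 39% of the stretch of the path in which the bonds change. For the leaving oxygen, C1-O7 reaches half of its change at 60% of that stretch, and for its arrival, C6-O7 reaches half of its change at 63% of that stretch. On the two oxygen bonds, along the path C1-O7 and C6-O7 change together. On carbon against oxygen, the blind forecast that C1-C2 would change before C1-O7 along the path holds: along the path C1-O7 lags behind C1-C2. On the number of phases, the forecast that the path would run in two stages does not hold: the path has a single stage.

I finish at the product end. I look at where the hydroxyl oxygen has settled and how the small ring stands. There the calculation finds that at 99% of the stretch of the path in which the bonds change the electronic energy at B3LYP-D3(BJ)/def2-SVP in the gas phase is 56.2 kcal/mol above the minimum at the reactant end of the path, with C1-C2 at 1.48 Å (bond order 0.91), C6-O7 at 1.47 Å (0.87), C1-O7 at 2.25 Å (0.07).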